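`[Pd:4]([C@H:3](C(=O)OC)[CH2:6]c1c(Nc2nnc(-c3cc(c(cc3O)O)CC)s2)cccc1)(<-[P:5](C)(C)C)[Br:2]`

Two carbons of the alkyl chain sit next to the metal. C3 is bonded directly to Pd4 and bears a methyl ester, while C6, its neighbour along the chain, bears H6 and a benzene ring. On the ring atom beside that attachment point, an amino nitrogen links the benzene ring to a five-membered aromatic ring containing two nitrogens and one sulfur. This ring in turn bears a phenyl ring with two hydroxyl groups and an ethyl group. The step is drawn as `[Pd:4]([C@H:3](C(=O)OC)[CH2:6]c1c(Nc2nnc(-c3cc(c(cc3O)O)CC)s2)cccc1)(<-[P:5](C)(C)C)[Br:2]>>[PdH:4]<-1(<-[CH:6](=[CH:3]1C(=O)OC)c1c(Nc2nnc(-c3cc(c(cc3O)O)CC)s2)cccc1)([Br:2])<-[P:5](C)(C)C`. What happens here is the loss of a beta hydrogen from a palladium alkyl to the metal. In the starting complex Pd4 carries trimethylphosphine and bromide. OrbMol v2 (a neural network potential) gave both energies and geometries. By the drawing, Pd4-H6 forms, and C6-H6 breaks; C6 joins Pd4 as part of the bound alkene. The ester, the amino link and all three aromatic rings keep their connections throughout, and the change stays confined to the metal and the two chain carbons.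

The drawing leaves several matters open. What does the metal already touch before the hydrogen departs from C6? At the start H6 and C6 are held by Pd4 in an agostic contact that is not drawn. How are the groups arranged around Pd4 at each end of the step? At the start C3 stands across Pd4 from P5, at the end the former H6 from Br2; rearranged forms were not examined. C3 carries a stereochemical mark in the starting drawing, but the alkene in the final drawing carries no geometry mark. How, then, do the ester and the benzene ring lie on the new alkene? At the end the two groups on the bound alkene stand on one side of the double bond.

The shape can now be followed through the three points of the path, beginning with the atom in transit. C6-H6 passes from 1.24 Å before the step to 1.66 Å in the transition state. Pd4-H6 goes from 1.56 Å at the transition state to 1.53 Å after the step. The carbon giving up the hydrogen remains attached to the metal. Pd4-C6 is 2.28 Å before the step and 2.25 Å in the transition state. The other chain carbon and the bond between the two carbons come next. Pd4-C3 goes from 2.07 Å before the step to 2.16 Å in the transition state and to 2.28 Å after the step. C3-C6 moves from 1.48 Å through 1.42 Å at the saddle to 1.37 Å. The two remaining ligands complete the picture. Pd4-Br2 runs from 2.44 Å through 2.49 Å in the transition state to 2.53 Å. Pd4-P5 is 2.32 Å before the step, 2.28 Å at the saddle point and 2.25 Å after the step.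

The energies rest on the following treatment. OrbMol v2 approximates ωB97M-V/def2-TZVPD, and a small network trained at that level on similar steps corrected its electronic energies. Zero-point energy is not part of the electronic energies, while a hydrogen moves in this step. The zero is the starting minimum, in gas-phase electronic energy. The path from the starting complex to the alkene hydride passes through a saddle point 1.6 kcal/mol above the start. The path was traced from a single initial conformer. Counted from the start, the final form is 1.2 kcal/mol lower. One barrier of the step, forward or back, lies near the method's error.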